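`O=[C:7]=[CH2:6].FC(F)(F)C=[C:8]=[O:9]`

What happens when these two ketenes meet, and how does their transition state look?

The forecaster thought that the terminal carbon C6 would push into the central carbon C8 of the other molecule. Keep that picture in mind while we lay out the molecules, and let us go slowly.

The step drawn here, read from left to right, is a [2+2] cycloaddition of two ketenes to a 4-alkylidene beta-lactone (the diketene type).

Partner A is `[CH2:6]=[C:7]=O`, which bears C6 and C7, and partner B is `[O:9]=[C:8]=CC(F)(F)F`, which bears C8 and O9. Two bonds form, C6-C8 and C7-O9. C6-C7 drops to a single bond and C8-O9 drops to a single bond. The drawn product holds a four-membered ring. The trifluoromethyl group sits on the carbon next to C8, and that carbon stays double-bonded to C8 in the product.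

Now back to the forecast. The forecaster reasoned that the bond from C7 to O9 would close only later. It expected C6-C8 to be well on its way at the transition state while C7-O9 would still be long. The forecaster reasoned that the strong inductive pull of the trifluoromethyl group should make C8 more electrophilic. That pull should also stabilise the negative charge building on O9. The forecaster argued that the barrier should therefore lie below that of two parent ketenes. The forecaster judged that the transition state would be central because one bond would be partly made while the other would only be starting.

Let us go to the calculation, one item at a time, beginning with the geometry at the top of the path. The saddle point has a single imaginary frequency of 399i cm-1. Take the new carbon-carbon bond, where the optimised structure has C6-C8 measuring 1.67 Å at the transition state. The forecast of 1.90 Å for C6-C8 was 0.23 Å too long. Turn to the new carbon-oxygen bond, which shows C7-O9 measuring 2.38 Å. The forecast of 2.35 Å for C7-O9 was 0.03 Å too short, which counts as a hit. For comparison, the finished ring has C6-C8 measuring 1.51 Å at the product end of the path and C7-O9 measuring 1.41 Å.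

How far has each bond come by the saddle point? By bond order is meant the Wiberg bond order in the IAO basis, by charge the IAO charge, at B3LYP-D3(BJ)/def2-SVP. The transition state carries a C6-C8 bond order of 0.71 at the transition state and a C7-O9 bond order of 0.13. The other two changing bonds stand at a C6-C7 bond order of 1.22 and a C8-O9 bond order of 1.51. C6-C8 has made 71% of its change in bond order, and C7-O9 has made 13% of its change in bond order. The two forming bonds have made 42% of their change in bond order on average. The blind forecast that the transition state would be central holds: the transition state is central.

Next, look at the charge passing between the molecules. Partner A has given up 0.54 e of charge at the transition state, and partner B has taken up 0.54 e of charge at the transition state. On the frontier orbitals, the gap from the HOMO of partner B to the LUMO of partner A at B3LYP-D3(BJ)/def2-SVP, 6.5 eV, is larger than the gap from the HOMO of partner A to the LUMO of partner B at B3LYP-D3(BJ)/def2-SVP, 4.7 eV.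

That leaves the energies, which you asked about in asking what happens. Unless something else is named, an energy here is an electronic energy at ωB97M-V/def2-TZVP on geometries from B3LYP-D3(BJ)/def2-SVP in the gas phase, and a barrier is counted from the separated molecules. The step as a whole comes with a reaction energy in electronic energy between the separate, relaxed molecules of the two sides at ωB97M-V/def2-TZVP//B3LYP-D3(BJ)/def2-SVP in the gas phase that comes to -28.4 kcal/mol. Reshaping the molecules has its price, and the electronic distortion energy of partner B at B3LYP-D3(BJ)/def2-SVP in the gas phase, 32.1 kcal/mol, is larger than that of partner A, 11.3 kcal/mol. Against that stands an electronic interaction energy of -29.2 kcal/mol between the two distorted partners at the transition state at B3LYP-D3(BJ)/def2-SVP in the gas phase. The climb appears in one version as a barrier in electronic energy above the separated molecules at B3LYP-D3(BJ)/def2-SVP in the gas phase that comes to 14.1 kcal/mol. The height to carry away is a barrier in electronic energy above the separated molecules at ωB97M-V/def2-TZVP//B3LYP-D3(BJ)/def2-SVP in the gas phase that comes to 14.6 kcal/mol. The blind forecast of 21.0 kcal/mol for the barrier in electronic energy above the separated molecules at ωB97M-V/def2-TZVP//B3LYP-D3(BJ)/def2-SVP in the gas phase was 6.4 kcal/mol too high.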